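In the reaction `C[C:1](=[O:7])[C@H:4](C1CCC1)[SiH:8](C)C>>C/[C:1]([O:7][SiH:8](C)C)=[CH:4]\C1CCC1`, the carbonyl carbon C1 of the reactant carries a methyl group and the doubly bonded oxygen O7, and its third neighbour is C4. C4 is the stereocentre of the reactant: besides its bond to C1 it bears one hydrogen, a cyclobutyl group and the silicon atom Si8. Si8 bears two methyl groups and one hydrogen, so the group on C4 is a dimethylsilyl group. The reactant is therefore a methyl ketone whose carbon next to the carbonyl group holds both the cyclobutyl group and the silyl group. O7 has C1 as its sole neighbour, and it carries no substituent of its own. As drawn, from left to right, this step is a 1,3-shift of a silyl group from carbon to oxygen. The atoms that take part form the chain Si8, C4, C1, O7 in the reactant, with Si8 and O7 at its two ends. Si8-O7 forms, and in the same step Si8-C4 breaks. C4-C1 rises to a double bond, and C1-O7 drops to a single bond. One bond thus forms and one breaks, while the two others change their order. The product `C/[C:1](=[CH:4]\C1CCC1)[O:7][SiH:8](C)C` is a silyl enol ether, an isomer of the reactant: no atom enters or leaves. In it, O7 has two neighbours, C1 and Si8. C1 still carries its methyl group and now stands between O7 and the doubly bonded C4. C4 has three neighbours: C1, its hydrogen and the cyclobutyl group. The stereocentre of the reactant has become an alkene carbon. Si8 has four neighbours on both sides of the arrow, its two methyl groups, its hydrogen and one further atom, and that atom is carbon in the reactant and oxygen in the product. The cyclobutyl ring itself appears in neither list of changing bonds, and neither do the methyl groups. How far a bond has come means the share that it has made of its change in Wiberg bond order between the path's two ends; energies are electronic, at B3LYP-D3(BJ)/def2-SVP, in the gas phase, counted from the minimum at the reactant end of the path. The barrier comes to 30.2 kcal/mol, the reaction energy to -9.7 kcal/mol. The saddle point in numbers: Si8-O7 1.95 Å (bond order 0.43) and Si8-C4 2.29 Å (bond order 0.37). On the mean the two forming and breaking bonds have come 55% of their way at the saddle point; the 143 steps of its class computed alike show a median of 54%, eight of ten between 52% and 55%: this step lies at the upper edge of that span, within a point of its end. Of these steps the half with a reaction energy of -8.2 kcal/mol or under has its saddle points at a median of 53%, the other half at 54%: within a point of each other: in this class the two halves do not part; this step is of the more downhill half. Three classes, computed alike and ordered by their median reaction energies, each with that median and, behind it, the median of how far the bonds have come at its saddle points: 127 steps of the kind a 1,2-shift of hydrogen in a singlet carbene: -55.2 kcal/mol, 48%; 70 steps of the kind a 1,3-dipolar cycloaddition of a nitrone to an imine: -11.9 kcal/mol, 44%; this step's own class, 143 steps: -8.2 kcal/mol, 54%. Eight of ten or more of the steps of this step's class keep within 2 points of its median; allow for as much on a next step of the class.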